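`COc1cccc([C-:3]([CH:2]=[CH2:7])[N+:6](C)=[CH2:5])c1`

Three substituents meet at C3 in the step `COc1cccc([C-:3]([CH:2]=[CH2:7])[N+:6](C)=[CH2:5])c1>>COc1cccc([C:3]2=[CH:2][CH2:7][CH2:5][N:6]2C)c1`: an aryl ring with a methoxy group meta to C3, a vinyl group made of C2 and C7, and the nitrogen N6. That nitrogen carries a methyl group and a methylene end, C5, joined to it by a double bond. As drawn, from left to right, this step is a 1,5-electrocyclisation of a C-vinyl azomethine ylide.

Where do the formal charges sit? C3 carries the negative charge and N6 the positive one, so the reactant is neutral overall, with its two charges on neighbouring atoms. C3 bears no hydrogen, C2 bears one, and C7 and C5 bear two each.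

Which atoms can meet? The chain runs C7, C2, C3, N6, C5, and its two ends are both methylene carbons, each with a double bond to its neighbour. Both ends belong to one molecule, so a bond between them closes a ring.

Which bonds change? C5-C7 forms. C3-C2 rises to a double bond. N6-C5 drops to a single bond, and C2-C7 drops to a single bond. No bond breaks.

What is new in the product? It holds a five-membered ring of four carbons and one nitrogen, and it bears no formal charge. C3 still bears the aryl ring, N6 still bears the methyl group, and C2 keeps its one hydrogen.

Geometries from B3LYP-D3(BJ)/def2-SVP; on them electronic energies in the gas phase, barriers from the reactant at its lowest located minimum.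

At B3LYP-D3(BJ)/def2-SVP this step's barrier is 10.7 kcal/mol, at B3LYP-D3(BJ)/def2-TZVP 11.1 kcal/mol: a move by +0.4 kcal/mol.

For that change the class's median is +0.5 kcal/mol over 49 steps computed alike; eight of ten lie between +0.3 kcal/mol and +1.0 kcal/mol; this step lies inside that span.

A small median move, +0.5 kcal/mol: what counts on a next step of this class computed alike is the allowance, 0.5 kcal/mol around the barrier at B3LYP-D3(BJ)/def2-SVP with the median added: it held in eight of ten or more of these steps.

For this step too the sum came within the allowance: 11.2 kcal/mol, 0.1 kcal/mol from its barrier at B3LYP-D3(BJ)/def2-TZVP; taken as it is, the barrier at B3LYP-D3(BJ)/def2-SVP misses that at B3LYP-D3(BJ)/def2-TZVP by 0.4 kcal/mol; this step is one of the 49 steps counted.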